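Start with what is drawn: `C/[N:3]=[C:1](\C1CC1)[N-:4][N+:8]#[C:5]c1ccco1>>C[n:3]1[c:1](C2CC2)[n:4][n:8][c:5]1-c1ccco1`. What sits on the reacting atoms? On the left, N3 carries a methyl group and is drawn double-bonded to C1, and C1 carries a cyclopropyl group. At the other end of the chain, C5 carries a furan ring and is drawn triple-bonded to N8. Between them stand N4, with a formal minus charge, and N8, with a formal plus charge. What has to happen? The new bond is C5-N3, and it closes a ring. The product has a five-membered ring of three nitrogens and two carbons.

As drawn, from left to right, this step is a ring closure of an N-imidoyl nitrile imine to a 4H-1,2,4-triazole.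

That leaves you with two questions. How high is the barrier to this closure? And when someone quotes you "the barrier", which number do they mean?

The setting, unless another is named: electronic energy, ωB97M-V/def2-TZVP//B3LYP-D3(BJ)/def2-SVP, the gas phase, with a barrier measured from the minimum at the reactant end of the path. The ring closure has a 2.5 kcal/mol barrier at ωB97M-V/def2-TZVP//B3LYP-D3(BJ)/def2-SVP in the gas phase, in electronic energy, above the minimum at the reactant end of the path.

Now go from one kind of energy to the next. What happens when you bring in the zero-point energy? The saddle point then stands at a 2.1 kcal/mol barrier at ωB97M-V/def2-TZVP//B3LYP-D3(BJ)/def2-SVP in the gas phase, in electronic energy with zero-point energy, above the minimum at the reactant end of the path.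

What is the enthalpy of activation? It is the heat taken up at constant pressure in passing from the reactant to the transition state. For this step, you have a 1.6 kcal/mol barrier at ωB97M-V/def2-TZVP//B3LYP-D3(BJ)/def2-SVP in the gas phase, in enthalpy, above the minimum at the reactant end of the path.

Go on to free energy, and the step shows a 3.4 kcal/mol barrier at ωB97M-V/def2-TZVP//B3LYP-D3(BJ)/def2-SVP in the gas phase, in free energy (harmonic, 1 atm), above the minimum at the reactant end of the path. Treat the low modes after Grimme, and you have a 2.9 kcal/mol barrier at ωB97M-V/def2-TZVP//B3LYP-D3(BJ)/def2-SVP in the gas phase, in free energy (low modes after Grimme, 1 atm), above the minimum at the reactant end of the path.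

What about the standard state? Change it in the harmonic treatment, and you get a 3.4 kcal/mol barrier at ωB97M-V/def2-TZVP//B3LYP-D3(BJ)/def2-SVP in the gas phase, in free energy (harmonic, 1 M), above the minimum at the reactant end of the path. Change it in the Grimme treatment, and you get a 2.9 kcal/mol barrier at ωB97M-V/def2-TZVP//B3LYP-D3(BJ)/def2-SVP in the gas phase, in free energy (low modes after Grimme, 1 M), above the minimum at the reactant end of the path.

How far does that move the barrier from its electronic value? Going from electronic energy to free energy (low modes after Grimme, 1 M) at B3LYP-D3(BJ)/def2-SVP in the gas phase moves the barrier, counted from the minimum at the reactant end of the path, by 0.4 kcal/mol: the two values count as about the same.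

Where does the step lead? The step has a reaction energy of -65.3 kcal/mol at ωB97M-V/def2-TZVP//B3LYP-D3(BJ)/def2-SVP in the gas phase, in electronic energy, between the minima at the two ends of the path. The path has a reaction energy of -57.5 kcal/mol at B3LYP-D3(BJ)/def2-SVP in the gas phase, in electronic energy, between the minima at the two ends of the path.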